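How high is the barrier of the step `[CH2:8]=[NH+:7][CH2-:4].C[C:2](C1CCCC1)=[CH2:9]>>C[C@:2]1(C2CCCC2)[CH2:4][NH:7][CH2:8][CH2:9]1`, how long are its two forming bonds at the transition state, and how far along the path does that transition state stand?

The forecaster saw only the structures, the bonds that change, the level and the medium, and it saw no number of the calculation. The step drawn here, read from left to right, is a 1,3-dipolar cycloaddition of an azomethine ylide to an alkene. Partner A is `[CH2:8]=[NH+:7][CH2-:4]`, which bears C4, N7 and C8, and partner B is `[CH2:9]=[C:2](C)C1CCCC1`, which bears C2 and C9. As drawn, C8-C9 and C4-C2 form, and the product holds a ring of five atoms: C2, C4, N7, C8 and C9. C9 is a bare methylene end, while C2 carries a methyl group and a cyclopentyl group.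

The forecaster reasoned that both new bonds would form in a single transition state. The forecaster judged partner A to be unstabilized and very high in energy, and it reasoned that the transition state should be early with both forming bonds still long. The forecaster expected C8-C9 at the open methylene end to be clearly shorter there than C4-C2 at the substituted carbon, and it reasoned that the substituents on C2 would cause that difference. The forecaster reasoned that the alkyl groups on C2 would raise the barrier above that of a bare terminal alkene, and it assumed that drawing the two partners into a cyclic array would add a further entropic cost. The forecaster concluded with one value for the barrier and one length for each forming bond.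

The calculation locates a saddle point with a single imaginary frequency of 293i cm-1. The reacting atoms form a ring of five atoms there, and the path is the exo one. Of the stretching of the two forming bonds in the imaginary mode, C8-C9 makes up 50%. At the methylene end the optimised structure has C8-C9 at 2.49 Å at the transition state. The forecast of 2.20 Å for C8-C9 turned out 0.29 Å too short. At the substituted carbon the same structure shows C4-C2 at 2.48 Å. The forecast of 2.45 Å for C4-C2 turned out 0.03 Å too short, which counts as a hit. Set side by side, C8-C9 at the transition state, 2.49 Å, and C4-C2, 2.48 Å, are about the same. The closed ring then has C8-C9 at 1.54 Å at the product end of the path and C4-C2 at 1.58 Å.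

Next comes the bonding at the saddle point. Bond orders are Wiberg bond orders in the IAO basis and charges are IAO charges, at B3LYP-D3(BJ)/def2-SVP. The forming pair carries a C8-C9 bond order of 0.25 at the transition state and a C4-C2 bond order of 0.24. Inside partner A the same structure has a C8-N7 bond order of 1.35 and an N7-C4 bond order of 1.34, and inside partner B it has a C9-C2 bond order of 1.65. At the transition state, C8-C9 and C4-C2 are about equally far along, and along the path C8-C9 and C4-C2 change together. Along the path the bonds change in one stage. The two forming bonds have made 24% of their change in bond order on average at the transition state. The blind forecast that the transition state would be early holds: the transition state is early.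

The frontier orbitals of the separate partners come next. Partner A has the HOMO of partner A at -4.3 eV at B3LYP-D3(BJ)/def2-SVP and the LUMO of partner A at 0.1 eV at B3LYP-D3(BJ)/def2-SVP. Partner B has the HOMO of partner B at -6.6 eV at B3LYP-D3(BJ)/def2-SVP and the LUMO of partner B at 0.5 eV at B3LYP-D3(BJ)/def2-SVP. The gap from the HOMO of partner B to the LUMO of partner A at B3LYP-D3(BJ)/def2-SVP, 6.7 eV, is larger than the gap from the HOMO of partner A to the LUMO of partner B at B3LYP-D3(BJ)/def2-SVP, 4.9 eV.

The energies remain. Unless the sentence names something else, read every energy as free energy (low modes after Grimme, 1 M) at PBE0-D3(BJ)/def2-TZVP on geometries from B3LYP-D3(BJ)/def2-SVP in the gas phase and every barrier as measured from the complex of the two partners. Deforming each partner to its saddle-point geometry has a price, and the electronic distortion energy of partner A at B3LYP-D3(BJ)/def2-SVP in the gas phase, 6.0 kcal/mol, and that of partner B, 6.5 kcal/mol, are about the same. Set against that price stands an electronic interaction energy of -12.7 kcal/mol between the two distorted partners at the transition state at B3LYP-D3(BJ)/def2-SVP in the gas phase. The whole step comes with a -58.4 kcal/mol reaction energy between the minima at the two ends of the path, in free energy (low modes after Grimme, 1 M) at PBE0-D3(BJ)/def2-TZVP//B3LYP-D3(BJ)/def2-SVP in the gas phase. What is left is the height of the saddle point. With the saddle point and the minima on both sides kept as optimised at B3LYP-D3(BJ)/def2-SVP, the barrier in free energy (low modes after Grimme, 1 M) above the complex of the two partners in the gas phase comes to 6.6 kcal/mol at B3LYP-D3(BJ)/def2-SVP, 7.9 kcal/mol at B3LYP-D3(BJ)/def2-TZVP, 7.7 kcal/mol at M06-2X/6-311+G(d,p), 9.5 kcal/mol at ωB97X-D/def2-TZVP and 6.4 kcal/mol at PBE0-D3(BJ)/def2-TZVP. The blind forecast of 18.0 kcal/mol for the barrier in free energy (low modes after Grimme, 1 M) above the complex of the two partners at PBE0-D3(BJ)/def2-TZVP//B3LYP-D3(BJ)/def2-SVP in the gas phase turned out 11.6 kcal/mol too high.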